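Bonds to make and break in `CN(C)C(=O)[C:10]1=[CH:5][CH:3]=[CH:7][CH2:1][S:8](=O)(=O)[CH2:6]1>>CN(C)C(=O)[C:10](/[CH:5]=[CH:3]\[CH:7]=[CH2:1])=[CH2:6].O=[S:8]=O`: nothing new joins two atoms that start apart, and the two to break are C1-S8 and C6-S8. The step drawn here, read from left to right, is a cheletropic loss of sulfur dioxide from a 2,7-dihydrothiepine 1,1-dioxide to a hexa-1,3,5-triene whose middle double bond is cis along the chain.

Note for later: keep the labels straight, because the numbering does not run round the ring in order. Reading the reactant `CN(C)C(=O)[C:10]1=[CH:5][CH:3]=[CH:7][CH2:1][S:8](=O)(=O)[CH2:6]1` atom by atom gives C10, C5, C3, C7, C1, S8, C6 and back to C10: seven ring atoms. One reactant goes to two products here, and the drawing has formal charges on none of them.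

S8 is the one ring atom that is not carbon, and it carries two oxygens, each doubly bonded. Those two oxygens stay on S8 and leave with it as `O=[S:8]=O`, sulfur dioxide. S8 sits between two methylene carbons, C1 and C6, each with two hydrogens. On its other side C1 is bonded to C7, and C6 is bonded to C10.

The ring's two double bonds are C5-C10 and C7-C3, joined through the single bond C3-C5. C5, C3 and C7 each bear one hydrogen. C10 bears no hydrogen: it carries the dimethylamide group, attached through the carbonyl carbon, with two methyl groups on the amide nitrogen. That is the one substituent on the ring's carbons. The two sides of S8 differ as drawn: the neighbour of C6 is C10 with the dimethylamide group, and the neighbour of C1 is C7 with a hydrogen.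

The carbon product `[CH2:1]=[CH:7]/[CH:3]=[CH:5]\[C:10](=[CH2:6])C(=O)N(C)C` is an open chain, read from one methylene end to the other as C6, C10, C5, C3, C7, C1. Going from ring to chain, C1-C7 rises to a double bond, C3-C5 rises to a double bond and C10-C6 rises to a double bond. C7-C3 drops to a single bond and C5-C10 drops to a single bond. The cis double bond of the chain is C3-C5, with C10 and C7 on the same side of it. C1 and C6 are now the two chain ends, each still with its two hydrogens. C10 keeps the dimethylamide group and now stands right beside the end carbon C6.

At B3LYP-D3(BJ)/def2-SVP in the gas phase: electronic energies, counted from the minimum at the reactant end of the path; a bond's progress is the share made of its change in Wiberg bond order between the path's two ends. This step's barrier is 19.6 kcal/mol and its reaction energy +13.8 kcal/mol. The saddle point has C1-S8 at 2.32 Å (bond order 0.30) and C6-S8 at 2.45 Å (bond order 0.23). On the mean the two breaking bonds have come 65% of their way at the saddle point; the 106 steps of its class computed alike show a median of 64%, eight of ten between 59% and 67%: this step lies inside that span. These steps split at their median reaction energy, +12.3 kcal/mol: the less uphill half has its saddle points at a median of 63%, the other half at 65%: 2 points apart, the less uphill half the less far along, but step by step the tie is weak (a correlation of +0.47 between reaction energy and progress; under +0.50): in this class the two halves do not part clearly; this step is of the more uphill half. Three classes computed alike, in the order of their median reaction energies, each with that median and with the median of how far the bonds have come at its saddle points: 695 steps of the kind a 1,3-dipolar cycloaddition of a sulfine (a thiocarbonyl oxide) to an alkyne: -56.6 kcal/mol, 30%; 379 steps of the kind a [2+2] cycloaddition of a ketene with a carbonyl compound to a beta-lactone: -30.4 kcal/mol, 34%; this step's own class, 106 steps: +12.3 kcal/mol, 64%. On a next step of this step's class allow for 5 points to either side of the class's median: eight of ten or more of its steps lie within that. With the geometries unchanged, a better level, ωB97M-V/def2-TZVP, gives this step a barrier of 35.9 kcal/mol and a reaction energy of +21.5 kcal/mol. At ωB97M-V/def2-TZVP the median reaction energy for this step's class would be about +22 kcal/mol in place of +12.3 kcal/mol. At ωB97M-V/def2-TZVP the median reaction energy for the 1,3-dipolar cycloaddition of a sulfine to an alkyne would be about -49 kcal/mol in place of -56.6 kcal/mol.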